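What has to change in the step `N#CC[N:9]=[N+:4]=[N-:3].C1CC1[CH:2]=[CH2:1]>>N#CC[N:9]1[N:4]=[N:3][CH2:1][C@H:2]1C1CC1`, and where does this step stand in its class? The step drawn here, read from left to right, is a 1,3-dipolar cycloaddition of an azide to an alkene. N9-C2 and N3-C1 have to be made, and these are the two new bonds of the step. N9-N4 drops to a single bond, and C2-C1 drops to a single bond; no bond breaks outright. On the left stands an organic azide, a chain of three nitrogens in which N9 is bonded to a methylene carbon, N4 bears the formal positive charge and N3 the formal negative one. That methylene carbon also carries a cyano group. The partner is an alkene with a cyclopropyl group on C2, and C1 is its methylene end. On the right stands one neutral molecule built on a five-membered ring of N9, N4, N3, C1 and C2. The ring holds a double bond between N4 and N3. N9 bears the cyanomethyl group and is bonded to both N4 and C2. C1 is a ring methylene between N3 and C2. C2 bears one hydrogen and the cyclopropyl group, and it is drawn as a stereocentre with one defined configuration. A reaction energy is the difference between the separate, relaxed molecules of the two sides; all energies are electronic energies in the gas phase; the geometries come from B3LYP-D3(BJ)/def2-SVP and stay the same at both levels. The reaction energy of this step is -32.1 kcal/mol at B3LYP-D3(BJ)/def2-SVP, -25.5 kcal/mol at B3LYP-D3(BJ)/def2-TZVP, a shift of +6.6 kcal/mol. Within the class, over 636 counted steps, the shift has its median at +6.8 kcal/mol; +6.1 kcal/mol to +8.1 kcal/mol holds eight of ten; this step, one of those counted, lies inside that span. For a further step of this class, the class's rule gives that step's reaction energy at B3LYP-D3(BJ)/def2-TZVP as the one at B3LYP-D3(BJ)/def2-SVP plus 6.8 kcal/mol; 1.3 kcal/mol is the margin (how far that span reaches from its median); that margin is on the change of level alone. On this step: -32.1 kcal/mol plus 6.8 kcal/mol gives -25.3 kcal/mol, where B3LYP-D3(BJ)/def2-TZVP gives -25.5 kcal/mol; the two values lie 0.2 kcal/mol apart, inside the margin. With the geometries unchanged, a better level, ωB97M-V/def2-TZVP, gives this step a reaction energy of -35.2 kcal/mol.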